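`CC(=O)[CH:3]=[N+:1]=[N-:8].C/[CH:7]=[CH:6]/C=O`

Before any number is trusted, what exactly changes here? At the saddle point the reacting atoms C3, N1, N8, C6 and C7 form a ring of five atoms, and every bond that matters lies on that ring. The reaction is `CC(=O)[CH:3]=[N+:1]=[N-:8].C/[CH:7]=[CH:6]/C=O>>CC(=O)[C@@H:3]1[N:1]=[N:8][C@H:6](C=O)[C@H:7]1C`. One partner is the diazo ketone `CC(=O)[CH:3]=[N+:1]=[N-:8]`, with an acetyl group on C3 and a formal positive charge on N1 next to a formal negative charge on N8. The other partner is the enal `C/[CH:7]=[CH:6]/C=O`, where C7 bears a methyl group and C6 the aldehyde group. Two bonds form: C3-C7 is a new bond, and N8-C6 is a new bond. Inside the enal, C7-C6 drops to a single bond; inside the diazo unit, C3-N1 drops to a single bond. In the drawn product `CC(=O)[C@@H:3]1[N:1]=[N:8][C@H:6](C=O)[C@H:7]1C` the formal charges are gone and N1 and N8 are joined by a double bond.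

So much can be read from the drawings. What has to be fixed before a height can be quoted at all? The convention: the level is B3LYP-D3(BJ)/def2-SVP in the gas phase and the energies are given in electronic energy, unless something else is named; a barrier is counted from the separated molecules. The saddle point and the minima on both sides were optimised at this level, and the other levels are single points on those structures.

Now the sceptic's real question: how far does the quoted barrier depend on the level that is named with it? Take the same basis set with the plain version of the method to start with: set against B3LYP-D3(BJ)/def2-SVP, B3LYP/def2-SVP//B3LYP-D3(BJ)/def2-SVP raises the barrier, counted from the separated molecules, by 8.9 kcal/mol, both in electronic energy in the gas phase. What does the triple-zeta basis do with the rest kept as it was? Here, set against B3LYP-D3(BJ)/def2-SVP, B3LYP-D3(BJ)/def2-TZVP//B3LYP-D3(BJ)/def2-SVP raises the barrier, counted from the separated molecules, by 4.7 kcal/mol, both in electronic energy in the gas phase. And with another method at that basis? In this case, set against B3LYP-D3(BJ)/def2-SVP, PBE0-D3(BJ)/def2-TZVP//B3LYP-D3(BJ)/def2-SVP raises the barrier, counted from the separated molecules, by 2.8 kcal/mol, both in electronic energy in the gas phase. For the remaining level, set against B3LYP-D3(BJ)/def2-SVP, ωB97M-V/def2-TZVP//B3LYP-D3(BJ)/def2-SVP raises the barrier, counted from the separated molecules, by 4.7 kcal/mol, both in electronic energy in the gas phase.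

Shifts need heights to stand on. Which barrier belongs to which name? In the same sequence of levels, the computed values run as follows in one sentence: on the geometries optimised at B3LYP-D3(BJ)/def2-SVP, the saddle point's and those of the minima on both sides, the barrier in electronic energy above the separated molecules in the gas phase comes to 9.3 kcal/mol at B3LYP-D3(BJ)/def2-SVP, 18.2 kcal/mol at B3LYP/def2-SVP, 14.0 kcal/mol at B3LYP-D3(BJ)/def2-TZVP, 12.1 kcal/mol at PBE0-D3(BJ)/def2-TZVP and 14.0 kcal/mol at ωB97M-V/def2-TZVP.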